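How close can someone come to this transition state from the drawn structures alone?

Begin with what the forecaster could see, and what not. It had the structures, the bonds that change, the level, the medium and what was asked. It had no number from the calculation.

Partner A is `[O:6]=[N+:4]([O-:1])C(F)(F)F`, which bears O1, N4 and O6, and partner B is `[CH:8]#[C:7]C(C)=O`, which bears C7 and C8. As drawn, from left to right, this step is a 1,3-dipolar cycloaddition of a nitro compound to an alkyne. C7 bears the acetyl group, C8 bears a hydrogen, and N4 bears the trifluoromethyl group. Two bonds form, O6-C8 and O1-C7, and a ring of five atoms closes through O1, N4, O6, C8 and C7. The triple bond between C7 and C8 becomes a double bond in that ring, and O6-N4 drops to a single bond.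

Now the forecaster's reasoning. The forecaster reasoned that a nitro group would be a reluctant dipole. It reasoned that both partners would be electron-poor, and it expected neither orbital pairing to be well matched. The forecaster inferred its barrier from that poor match and from the cost of bringing two molecules together. The forecaster judged that the new ring would be a weak framework, and it concluded that the saddle point should be late. For the two contacts, the forecaster reasoned that the terminal carbon C8 would be the more electrophilic site. It expected C7 to be less electrophilic, and it expected O1-C7 to stay the longer contact. It expected both contacts to be short at a late saddle point.

From here on, the calculation speaks. Energies come next: unless something else is named, an energy here is a free energy (low modes after Grimme, 1 M) at ωB97M-V/def2-TZVP on geometries from B3LYP-D3(BJ)/def2-SVP in the gas phase, and a barrier is counted from the complex of the two partners.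

Take the cost of reshaping the two molecules. The electronic distortion energy of partner A at B3LYP-D3(BJ)/def2-SVP in the gas phase, 19.6 kcal/mol, is larger than that of partner B, 10.0 kcal/mol. The contact between the two brings an electronic interaction energy of -11.8 kcal/mol between the two distorted partners at the transition state at B3LYP-D3(BJ)/def2-SVP in the gas phase. The path as a whole comes with a -26.1 kcal/mol reaction energy in free energy (low modes after Grimme, 1 M) between the minima at the two ends of the path at ωB97M-V/def2-TZVP//B3LYP-D3(BJ)/def2-SVP in the gas phase. Turning to the free energy of the climb, the barrier in free energy (low modes after Grimme, 1 M) above the complex of the two partners in the gas phase, always with the saddle point and the minima on both sides as optimised at B3LYP-D3(BJ)/def2-SVP, comes to 26.2 kcal/mol at B3LYP-D3(BJ)/def2-SVP, 25.3 kcal/mol at PBE0-D3(BJ)/def2-SVP, 26.3 kcal/mol at PBE0-D3(BJ)/def2-TZVP, 31.0 kcal/mol at ωB97X-D/6-311+G(d,p) and 30.4 kcal/mol at ωB97M-V/def2-TZVP. The blind forecast of 31.0 kcal/mol for the barrier in free energy (low modes after Grimme, 1 M) above the complex of the two partners at ωB97M-V/def2-TZVP//B3LYP-D3(BJ)/def2-SVP in the gas phase was 0.6 kcal/mol too high, which counts as a hit.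

What does the path look like between its ends? The path runs in one stage. Now the two new contacts, one at a time. The optimised saddle point has O6-C8 measuring 1.87 Å at the transition state. The forecast of 2.02 Å for O6-C8 was 0.15 Å too long, which counts as a hit. The opposite side of the ring has O1-C7 measuring 2.04 Å. The forecast of 2.22 Å for O1-C7 was 0.18 Å too long. The path ends with O6-C8 measuring 1.37 Å at the product end of the path and O1-C7 measuring 1.40 Å.

How much electron density has moved, and how far have the bonds come? Charges are IAO charges and bond orders are Wiberg bond orders in the IAO basis, at B3LYP-D3(BJ)/def2-SVP. Between the frontier orbitals, the gap from the HOMO of partner A to the LUMO of partner B at B3LYP-D3(BJ)/def2-SVP, 7.5 eV, is larger than the gap from the HOMO of partner B to the LUMO of partner A at B3LYP-D3(BJ)/def2-SVP, 4.5 eV. At the saddle point, partner A has taken up 0.15 e of charge at the transition state, and partner B has given up 0.15 e of charge at the transition state. The new contacts carry a bond order of 0.48 for O6-C8 at the transition state and a bond order of 0.37 for O1-C7. The bonds of the old framework stand at a bond order of 1.24 for O6-N4, a bond order of 1.30 for N4-O1 and a bond order of 2.33 for C8-C7. O6-C8 has covered 45% of the way to its product bond order, and O1-C7 has covered 38% of the way to its product bond order. On average the two forming bonds stand at 42% of their change in bond order, with a synchronicity of 0.91 at the transition state. The blind forecast that the transition state would be late does not hold: the saddle point is central.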